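What the forecaster could see was the drawn reaction, `[CH:8]#[N+:2][NH-:6].C/[CH:3]=[CH:9]/C>>C[C@@H:3]1[CH:8]=[N:2][NH:6][C@H:9]1C`, the list of bonds that change, and the method to be applied. What it could not see was any energy, any length or any bond order from the calculation. The drawing already says a good deal. Partner A is `[CH:8]#[N+:2][NH-:6]`, which bears N2, N6 and C8, and partner B is `C/[CH:3]=[CH:9]/C`, which bears C3 and C9. In partner A a terminal carbon, C8, is joined to the central nitrogen N2, which carries the formal positive charge. N2 is joined in turn to N6, the nitrogen with one hydrogen and the formal negative charge. In partner B each of the two alkene carbons bears one methyl group, and the two methyl groups stand trans across the double bond. Two new bonds, C8-C3 and N6-C9, close a ring of five atoms in the product. In that product C3-C9 is drawn as a single bond, C8-N2 has dropped from a triple to a double bond, and the methyl groups on C3 and C9 are again trans.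

From this the forecaster reasoned toward a barrier. It thought of the dipole as a reactive one. The alkene, it argued, carries no conjugating or withdrawing group, so that the frontier-orbital gap would stay moderate. The methyl groups at both reacting carbons were expected to add something to the cost. The barrier should then lie in the middle range for additions of this kind. On geometry, the forecaster reasoned that the carbon end of the dipole is the more nucleophilic and more polarizable terminus. It expected a carbon-carbon distance typical of such additions at the saddle point, and it expected the carbon-nitrogen distance to be the longer of the two. The forecaster reasoned further that the exchange of pi bonding for two sigma bonds and a ring would release much energy. The transition state should therefore come early, with both new bonds still long against their final values.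

Geometry is the natural place to begin with the computed results. At the optimised saddle point the reacting atoms form a ring of five atoms, and the carbon-carbon contact appears as C8-C3 at 2.25 Å at the transition state. The forecast of 2.20 Å for C8-C3 came out 0.05 Å too short, which counts as a hit. For reference, the same bond ends as C8-C3 at 1.52 Å at the product end of the path. The second contact is found as N6-C9 at 2.48 Å at the transition state. On this distance, the forecast of 2.50 Å for N6-C9 came out 0.02 Å too long, which counts as a hit. Its final value is given by N6-C9 at 1.47 Å at the product end of the path.

Distances alone leave open how much bonding is present, and bond orders speak to that question. As to definitions, the bond orders are of Wiberg's kind, in the IAO basis and the charges are IAO charges, at B3LYP-D3(BJ)/def2-SVP. By this measure C8-C3 has made 28% of its change in bond order at the transition state, and N6-C9 has made 20% of its change in bond order. The bonds already present in the partners can be followed in the same way: the saddle point has C3-C9 with a bond order of 1.64 and C8-N2 with a bond order of 2.09. Over the pair of new bonds, the two forming bonds have made 24% of their change in bond order on average. Regarding the position of the saddle point along the path, the blind forecast that the transition state would be early holds: the saddle point is early. A further computed fact concerns the course of the path: along the path the bonds change in one stage.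

Energies come next, and they need a convention: barriers are counted from the separated molecules; unless something else is named they are given in electronic energy, in the gas phase, at ωB97M-V/def2-TZVP//B3LYP-D3(BJ)/def2-SVP. The overall change is a -67.7 kcal/mol reaction energy in electronic energy between the separate, relaxed molecules of the two sides at ωB97M-V/def2-TZVP//B3LYP-D3(BJ)/def2-SVP in the gas phase. The height of the saddle point can be taken apart into what each partner pays and what the pair recovers: the 12.4 kcal/mol of electronic energy to distort partner A, the 5.0 kcal/mol of electronic energy to distort partner B and the electronic interaction energy of -10.8 kcal/mol between them add up to the barrier of 6.6 kcal/mol in electronic energy above the separated molecules at B3LYP-D3(BJ)/def2-SVP in the gas phase. The two costs are unequal, in that the electronic distortion energy of partner B at B3LYP-D3(BJ)/def2-SVP in the gas phase, 5.0 kcal/mol, is smaller than that of partner A, 12.4 kcal/mol. That decomposition belongs to the level of the geometry optimisation. At the reference level of this discussion the calculation arrives at a 9.9 kcal/mol barrier in electronic energy above the separated molecules at ωB97M-V/def2-TZVP//B3LYP-D3(BJ)/def2-SVP in the gas phase. The blind forecast of 15.0 kcal/mol for the barrier in electronic energy above the separated molecules at ωB97M-V/def2-TZVP//B3LYP-D3(BJ)/def2-SVP in the gas phase came out 5.1 kcal/mol too high.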